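`C[C:6](=[O:1])[N:9](C(F)F)[Si:5](C)(C)C>>C/[C:6]([O:1][Si:5](C)(C)C)=[N:9]\C(F)F`

`C[C:6](=[O:1])[N:9](c1ccncc1)[Si:5](C)(C)C>>C/[C:6]([O:1][Si:5](C)(C)C)=[N:9]\c1ccncc1`

Read from left to right, both reactions drawn here are of one class: each is a 1,3-shift of a silyl group from nitrogen to oxygen.

The difluoromethyl member and the 4-pyridyl member share one frame. Each reactant is an acetamide: C6 bears a methyl group and is joined to O1 by a double bond and to the nitrogen N9 by a single bond. N9 in turn is bonded to Si5, the silicon atom of a trimethylsilyl group. The bond changes are the same in both reactions. Si5-O1 forms and Si5-N9 breaks. N9-C6 rises to a double bond, and C6-O1 drops to a single bond. Si5 retains its three methyl groups.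

The one group that is changed is bonded directly to N9, an atom that loses its bond to Si5. In the difluoromethyl member this group is a single carbon atom bearing two fluorine atoms and one hydrogen atom. The 4-pyridyl group is a six-membered ring of five carbon atoms and one nitrogen atom, attached through the carbon opposite the ring nitrogen. Each product is a silyl imidate: the trimethylsilyl group is bonded to O1, and the doubly bonded N9 bears the group of its member.

Electronic energy and the level B3LYP-D3(BJ)/def2-SVP hold for every barrier here; both members' barriers are counted from the reactant at its lowest located minimum; the energies in both media rest on the geometries optimised in the gas phase; a gap is called only where it is larger than 1.0 kcal/mol.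

For the difluoromethyl member the barrier in the gas phase is 18.3 kcal/mol, for the 4-pyridyl member it is 16.7 kcal/mol: the two lie 1.6 kcal/mol apart, and the 4-pyridyl member has the lower barrier.

In a conductor-like polarizable continuum model of acetonitrile one finds a barrier of 19.2 kcal/mol for the difluoromethyl member and of 17.4 kcal/mol for the 4-pyridyl member: the 4-pyridyl member has the lower one, by 1.8 kcal/mol.

The change from the gas phase to the conductor-like model of acetonitrile moves the difluoromethyl member's barrier by +0.9 kcal/mol and the 4-pyridyl member's by +0.7 kcal/mol; the gap, the 4-pyridyl member's barrier less the difluoromethyl member's, goes from -1.6 kcal/mol to -1.8 kcal/mol: a move of 0.2 kcal/mol.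

Among 244 counted pairs that 171 reactions of the class form, barriers move by 0.8 kcal/mol in the median, gaps by 0.2 kcal/mol, each taken without its sign; in eight of ten pairs the gap moves by 0.5 kcal/mol at most; 162 of the pairs have a gap that is called in the gas phase: in the conductor-like model of acetonitrile the order is kept in 152 of these, turned round in none and too close to call in 10; the count holds this pair too.

With a further pair of the class in view, the estimate of the gap in the conductor-like model of acetonitrile is the gap in the gas phase, to within 0.5 kcal/mol in eight cases of ten; a barrier by itself moves by 0.8 kcal/mol in the median, at least twice as far as a gap (0.2 kcal/mol); none of these numbers says how accurate the continuum model is.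

This pair's own move of the gap, 0.2 kcal/mol, lies within the 0.5 kcal/mol of eight in ten; and the order stands: the lower barrier is the 4-pyridyl member's in the gas phase and in the conductor-like model of acetonitrile.

How often such an estimate holds was counted on some computed cases of the class; for further cases it may hold less often.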